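For the step `Fc1c(F)c(F)c(-c2ccc[c:1]([N:3]=[N+:7]=[N-:5])[n:9]2)c(F)c1F>>Fc1c(F)c(F)c(-c2ccc[c:1]3[n:3][n:7][n:5][n:9]23)c(F)c1F`, which bonds change, and how far does its barrier depend on the kind of calculation?

One bond has to be made, N9-N5, and no bond has to break; C1-N3 and N7-N5 remain in place.

The step drawn here, read from left to right, is an azide-tetrazole ring closure.

The reactant is a pyridine ring with a substituent on each of the two carbons flanking its ring nitrogen, N9. One of these carbons is C1, which holds the azide group through N3. The other carries a pentafluorophenyl ring, a benzene ring with fluorine on all five of its free carbons. The azide group is a chain of three nitrogens: N3 is bonded to C1, N7 stands in the middle with a formal positive charge, and N5 is the end atom with a formal negative charge. N9 is bonded to C1 and to the carbon that holds the pentafluorophenyl ring, and in the reactant it has no bond to any atom of the chain. C1 stands between N9 and N3, and the chain reaches from N3 out to N5. The pentafluorophenyl ring with its five carbon-fluorine bonds is drawn the same on both sides, and so are the three ring carbons that bear hydrogen.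

The product holds a new five-membered ring of one carbon and four nitrogens: C1, N3, N7, N5 and N9. It is fused to the six-membered ring, the two rings sharing the atoms C1 and N9. In it, the new bond N9-N5 closes the ring, C1-N3 gains double-bond character, N9 bears three ring bonds, and the formal charges of the chain are gone.

The geometries come from B3LYP-D3(BJ)/def2-SVP; the barriers, electronic energies in the gas phase, count from the reactant at its lowest located minimum.

Between B3LYP-D3(BJ)/def2-SVP and B3LYP-D3(BJ)/def2-TZVP this step's barrier moves by +0.1 kcal/mol: from 20.9 kcal/mol to 21.0 kcal/mol.

The class's own record, 355 steps computed alike: a median move of -0.1 kcal/mol, eight of ten from -0.5 kcal/mol to +0.7 kcal/mol: this step lies inside that span.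

The class's median move, -0.1 kcal/mol, is small: what counts on a next step of this class computed alike is the allowance: the barrier at B3LYP-D3(BJ)/def2-SVP with the median added came within 0.8 kcal/mol of the barrier at B3LYP-D3(BJ)/def2-TZVP in eight of ten or more of these steps.

Held against this step: the sum, 20.8 kcal/mol, lies 0.2 kcal/mol from the barrier at B3LYP-D3(BJ)/def2-TZVP, 21.0 kcal/mol: inside the allowance.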